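Bonds to make and break in `FC(F)(F)[C:4](=[CH2:7])[N-:9][N+:1]#[C:6]c1cccnc1>>FC(F)(F)[C:4]1=[N:9][N:1]=[C:6](c2cccnc2)[CH2:7]1`: C6-C7 forms, and no bond is drawn as breaking. C4-C7 drops to a single bond. N9-C4 rises to a double bond. C6-N1 is drawn triple on the left and double on the right.

Reading the left side atom by atom, starting at the methylene end: C7 is double-bonded to C4, C4 carries the trifluoromethyl group and N9, N9 bears the formal minus charge and is joined to N1, N1 bears the formal plus charge and is joined to C6, and C6 carries the pyridine ring, attached through its three position. C7 and C6 are the two ends of that chain, so joining them closes a ring. The right side holds a five-membered ring with its two nitrogens next to each other. On the right, C7 is a ring methylene between C4 and C6, and it still has its two hydrogens. C6 now has three neighbours: N1, the pyridine ring and C7. The formal charges on N9 and N1 are gone.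

As drawn, from left to right, this step is a 1,5-electrocyclisation of an N-vinyl nitrile imine.

Conventions for these notes: energies are given in electronic energy at B3LYP-D3(BJ)/def2-SVP in the gas phase and a barrier is counted from the minimum at the reactant end of the path, unless something else is named. Also, the bond orders are of Wiberg's kind, in the IAO basis. The path runs in one stage.

The bond to watch is C6-C7: once 1% of the stretch of the path in which the bonds change lies behind, the electronic energy at B3LYP-D3(BJ)/def2-SVP in the gas phase has come to 13.9 kcal/mol above the minimum at the reactant end of the path; C6-C7 measures 2.70 Å (bond order 0.12).

Where does the transition state lie? 34% of the stretch of the path in which the bonds change lies before the transition state.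

How high does that saddle point stand? The calculation gives a barrier of 19.1 kcal/mol above the minimum at the reactant end of the path, in electronic energy at B3LYP-D3(BJ)/def2-SVP in the gas phase. Right beside it stands a barrier of 15.1 kcal/mol above the minimum at the reactant end of the path, in electronic energy at ωB97M-V/def2-TZVP//B3LYP-D3(BJ)/def2-SVP in the gas phase.

How far has C6-C7 come at the transition state? At the transition state the forming bond stands at 29% of its change in bond order; under 40% counts as early and over 60% as late, so it is early; the per cent of the stretch measures something else, the place on the way.

Where on the stretch does C6-C7 reach the middle of its change? C6-C7 has made half of its change by 49% of the stretch of the path in which the bonds change.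

Now C6-C7 once more, with C6 and C7 as the atoms to keep in view: once 97% of the stretch of the path in which the bonds change lies behind, the electronic energy at B3LYP-D3(BJ)/def2-SVP in the gas phase has come to 18.0 kcal/mol below the minimum at the reactant end of the path; C6-C7 measures 1.67 Å (bond order 0.95).

At 97% of that stretch the path is not yet at its end: the energy there lies 18.2 kcal/mol above the minimum at the product end of the path. The step comes out with a -36.2 kcal/mol reaction energy between the minima at the two ends of the path, in electronic energy at B3LYP-D3(BJ)/def2-SVP in the gas phase. B3LYP-D3(BJ)/def2-SVP puts this step's reaction energy too high: on the same geometries ωB97M-V/def2-TZVP gives -47.7 kcal/mol.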